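`C/[N:5]=[N+:2](\C)[N-:8]c1cc(F)cc(F)c1.C[C:3]#[CH:7]`

What has to be made and broken between the nitrogen atoms N5 and N8 and the carbon atoms C3 and C7? The reaction as drawn is `C/[N:5]=[N+:2](\C)[N-:8]c1cc(F)cc(F)c1.C[C:3]#[CH:7]>>C[N:5]1[N:2](C)[N:8](c2cc(F)cc(F)c2)[CH:7]=[C:3]1C`. As drawn, from left to right, this step is a 1,3-dipolar cycloaddition of an azimine to an alkyne.

What are the two molecules? The left-hand molecule holds a chain of three nitrogen atoms. N5 bears a methyl group and is drawn with a double bond to N2. N2 stands in the middle of the chain, bears a second methyl group and carries the formal positive charge. N8 carries the formal negative charge, has a single bond to N2 and bears a phenyl ring. That six-membered ring has two fluorine atoms, each meta to N8. The partner is propyne: a triple bond joins C3, which bears a methyl group, to C7, which bears a hydrogen.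

Which bonds form? Two bonds form: N5-C3 and N8-C7. The methyl-bearing alkyne carbon C3 thus joins the methyl-bearing chain end N5, and the hydrogen-bearing C7 joins the aryl-bearing chain end N8.

What happens to the bonds already there? N5-N2 drops to a single bond. C3-C7 drops to a double bond. N2-N8 is drawn as a single bond on both sides of the arrow. No bond breaks as drawn.

What is new in the product? It has a ring of five atoms, three of nitrogen and two of carbon, and it carries no formal charges. The three methyl groups, the aryl group and the hydrogen stay on their atoms as substituents of that ring.

Counted from the separated molecules: electronic energies, gas phase, geometries from B3LYP-D3(BJ)/def2-SVP throughout. This step's barrier is 9.9 kcal/mol at B3LYP-D3(BJ)/def2-SVP and 14.5 kcal/mol at B3LYP-D3(BJ)/def2-TZVP: it moves by +4.6 kcal/mol. Its class, 255 steps computed alike, has a median of +5.2 kcal/mol for that change, with eight of ten from +3.7 kcal/mol to +6.3 kcal/mol: this step lies inside that span. What to allow for on a next step of this class computed alike: 1.5 kcal/mol around the barrier at B3LYP-D3(BJ)/def2-SVP with the class's median added, as in eight of ten or more of these steps. Tried on this step: 15.1 kcal/mol expected, 14.5 kcal/mol found at B3LYP-D3(BJ)/def2-TZVP: off by 0.6 kcal/mol, inside the allowance.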